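A: In `C[C:6](=[O:4])[O:1][C@@H:3]1[C@@H](CO)C[C@@H](n2nnc3c(O)nc(N)nc32)[C@H:5]1O>>C[C:6]([OH:4])=[O:1].Nc1nc(O)c2nnn([C@@H]3C[C@H](CO)[CH:3]=[C:5]3O)c2n1`, O4-H5 has to form, while O1-C3 and C5-H5 have to break. In kind, the step is a loss of acetic acid from an acetate.

B: What sits on the reacting atoms?

A: C3 and C5 are neighbours in a five-membered carbocycle. C3 carries the acetate through O1, and C5 carries a hydroxyl group and H5. The ring atom next to C5 holds a nitrogen of the fused triazole ring, and the ring atom next to C3 holds the hydroxymethyl group.

B: And the acetate itself?

A: C6 bears O1 and the carbonyl oxygen O4. In the products, C6-O4 falls to a single bond, C6-O1 becomes double, and C3-C5 turns into a double bond. C5 keeps its hydroxyl group.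

B: How far is H5 from C5 and from O4 in the transition structure, and how long is O1-C3 there?

A: The saddle point shows lengths of 1.36 Å for O4-H5 and 2.04 Å for O1-C3 and 1.28 Å for C5-H5 at the transition state. Set beside them stand an O1-C3 distance of 1.44 Å at the path's reactant end and a C5-H5 distance of 1.09 Å at the path's start. Acetic acid has O4-H5 measuring 0.98 Å at the product end. Turning to bonding, GFN2-xTB yielded the bond orders, of Wiberg's kind.

B: Then what are the bond orders of those three bonds at the saddle point?

A: The calculation returns an O4-H5 bond order of 0.32 in the transition structure, an O1-C3 bond order of 0.30 and a C5-H5 bond order of 0.48.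

B: And the bonds within the acetate, and the one between C3 and C5?

A: Those carry a C6-O4 bond order of 1.41, a C6-O1 bond order of 1.49 and a C3-C5 bond order of 1.30.

B: How high is the barrier, and where does the step finish?

A: The measure is gas-phase free energy (298 K and 1 atm, low modes after Grimme), from the path's first minimum. Behind both geometries and energies stands a neural network potential, OrbMol v2. The potential stands in for ωB97M-V in def2-TZVPD. Each electronic energy holds a correction from a small network taught on related steps at the potential's target DFT level. This step has a barrier of 42.8 kcal/mol. It closes with an energy change of -2.7 kcal/mol between the two end minima, where the products stay together as one complex. The barrier belongs to a single initial conformer. The correction enters the electronic energy only, and the thermal terms are the potential's own.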